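Here is the problem as it is set. We take the step `[H]/N=[C:5](/[CH:4]=[N:1]\[H])[N:8](C)N>>C[N:8](N)[NH:1][CH:4]=[C:5]=N`. How high is the barrier above the reactant, and where does the saddle point stand between the two sides?

The RGD1 data set reports no path followed from this saddle point at a DFT level; it assigned the saddle point to this reaction with a trained classifier. The saddle point and the energies are the set's: electronic energies at B3LYP-D3/TZVP in the gas phase, each side as the set optimised it. Ours, at B3LYP-D3(BJ)/def2-SVP on the set's geometries, are the bond orders (Wiberg, IAO basis) and the IAO charges.

We begin with the drawn structures. In the reactant N8 carries a methyl group and an amino group and is bonded to C5. In the product N8 is bonded to N1. So N8-C5 breaks and N8-N1 forms. Between these sits the carbon C4, so the reacting atoms N8, C5, C4 and N1 close a ring of four atoms at the transition state.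

What would one say without a computer? The forecaster reasoned that a nitrogen shift through such a small ring should be costly, and that losing the conjugation of N8 with its neighbours should add to the cost. It thought that the lone pair on the migrating nitrogen would soften the climb somewhat. For the geometry the forecaster pictured bond making and bond breaking as fairly even, with N8-C5 expected to be strongly stretched. The forecaster argued that the new nitrogen-nitrogen bond is weak, so N8-N1 should be long too.

Now the geometry. At the saddle point we find lengths of 1.83 Å for N8-N1 and 1.66 Å for N8-C5 at the transition state. On the forming bond: the forecast of 1.92 Å for N8-N1 came out 0.09 Å too long, which counts as a hit. On the breaking bond: the forecast of 2.05 Å for N8-C5 came out 0.39 Å too long. The bond orders say how far each has come: N8-N1 has made 63% of its change in bond order, and N8-C5 has made 33% of its change in bond order. So the two are less even than the forecaster pictured, with bond making ahead of bond breaking. For the position we note that on average the two forming and breaking bonds stand at 48% of their change in bond order, and the saddle point is central.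

Now the energies. The calculation gives a barrier above the reactant that comes to 83.2 kcal/mol. On that height: the blind forecast of 54.0 kcal/mol for the barrier came out 29.2 kcal/mol too low. For the two sides the calculation gives a reaction energy that comes to 40.0 kcal/mol. The way back has a reverse barrier above the product that comes to 43.2 kcal/mol.

In short: a barrier of 83.2 kcal/mol above the reactant at B3LYP-D3/TZVP; a central transition state.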